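`C=C/[CH:1]=[N+:2](/C)[O-:3].FC[C:5]#[CH:7]`

The question is what putting a 2-chlorophenyl ring in place of a vinyl group on C1 does to the barrier of a nitrone's addition to an alkyne. The vinyl member is drawn as `C=C/[CH:1]=[N+:2](/C)[O-:3].FC[C:5]#[CH:7]>>C=C[C@@H:1]1[N:2](C)[O:3][CH:7]=[C:5]1CF`, and the 2-chlorophenyl member as `C/[N+:2]([O-:3])=[CH:1]/c1ccccc1Cl.FC[C:5]#[CH:7]>>C[N:2]1[O:3][CH:7]=[C:5](CF)[C@@H:1]1c1ccccc1Cl`. In both, C1 is the nitrone carbon, double-bonded to N2, and N2 carries a methyl group and O3. The alkyne partner has a fluoromethyl group on C5, while C7 is its terminal carbon. C1-C5 forms and O3-C7 forms, closing a five-membered ring in which C1, N2, O3, C7 and C5 are linked in turn. The varied group sits directly on C1, an atom that gains a bond.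

From these structures the forecaster reasoned that both groups would start out conjugated with the nitrone and would lose that conjugation as C1 pyramidalizes. A vinyl group should conjugate a bit more strongly than a twisted aryl ring, and that alone would slightly favour the 2-chlorophenyl member. The forecaster expected the fluoromethyl group on C5 to come close to the group on C1 in the transition state. It reasoned that the ortho-chlorinated ring would have to twist and would impede the approach of the alkyne. A vinyl group should be much less demanding in that region. The forecaster concluded that this penalty would outweigh the conjugative advantage. It expected the vinyl member to have the lower barrier by a modest gap.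

Unless something else is named, barriers are counted from the separated molecules and given in electronic energy, in the gas phase, at ωB97M-V/def2-TZVP//B3LYP-D3(BJ)/def2-SVP. The blind forecast that the vinyl member would have the lower barrier holds: the barrier in electronic energy above the separated molecules at ωB97M-V/def2-TZVP//B3LYP-D3(BJ)/def2-SVP in the gas phase for the 2-chlorophenyl member, 12.7 kcal/mol, is higher than that for the vinyl member, 11.1 kcal/mol. On the size of the gap, the blind forecast of 1.5 kcal/mol for the gap by which the vinyl member would lie below the other, both barriers taken in electronic energy above the separated molecules at ωB97M-V/def2-TZVP//B3LYP-D3(BJ)/def2-SVP in the gas phase, came out 0.1 kcal/mol too small, which counts as a hit. From one member to the other, the barrier in electronic energy above the separated molecules at ωB97M-V/def2-TZVP//B3LYP-D3(BJ)/def2-SVP in the gas phase of the 2-chlorophenyl member lies 1.6 kcal/mol above that of the vinyl member.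

The bond to ask about next is C1-C5, at the atom that carries the varied group. C1-C5 at the transition state of the 2-chlorophenyl member, 2.28 Å, is longer than that bond at the transition state of the vinyl member, 2.23 Å. Beside it stands O3-C7: the vinyl member shows 2.23 Å for C1-C5 and 1.98 Å for O3-C7 at the transition state of the vinyl member, and the 2-chlorophenyl member shows 2.28 Å for C1-C5 and 1.99 Å for O3-C7 at the transition state of the 2-chlorophenyl member. Bond orders are Wiberg bond orders in the IAO basis, at B3LYP-D3(BJ)/def2-SVP. In these terms, at the transition state of the vinyl member, O3-C7 and C1-C5 are about equally far along, and O3-C7 and C1-C5 are about equally far along at the transition state of the 2-chlorophenyl member. Set side by side, the two members are about the same in the O3-C7 distance, the mean share of their change in bond order that the two forming bonds have made and the synchronicity, all at the transition state. On the path as a whole, the transition state is early in both members. Where the step ends, the reaction energy in electronic energy between the separate, relaxed molecules of the two sides at ωB97M-V/def2-TZVP//B3LYP-D3(BJ)/def2-SVP in the gas phase for the vinyl member, -48.3 kcal/mol, and that for the 2-chlorophenyl member, -49.2 kcal/mol, are about the same. Finally, the barrier in electronic energy above the separated molecules at B3LYP-D3(BJ)/def2-SVP in the gas phase for the vinyl member, 6.9 kcal/mol, is lower than that for the 2-chlorophenyl member, 8.2 kcal/mol.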